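`C[C:5]#[N+:2][CH-:7]/[C:6](C)=[C:10](/c1c(F)c(F)c(F)c(F)c1F)[CH3:4]`

Take the bonds you have to make and break, H4-C5 to make and H4-C4 to break, and hold them against the reaction as drawn: `C[C:5]#[N+:2][CH-:7]/[C:6](C)=[C:10](/c1c(F)c(F)c(F)c(F)c1F)[CH3:4]>>C/[CH:5]=[N:2]/[CH:7]=[C:6](/C)[C:10](c1c(F)c(F)c(F)c(F)c1F)=[CH2:4]`. The step drawn here, read from left to right, is a [1,6] shift of hydrogen from a methyl group, cis to the dipole on the far carbon of the vinyl group, to the nitrile carbon of a C-vinyl nitrile ylide, giving a 2-azatriene.

What do you have on the left? C5 is the nitrile carbon, and it carries a methyl group. It has a triple bond to the nitrogen N2, which bears the formal plus charge. The carbon C7 bears one hydrogen and the formal minus charge. C6 carries a methyl group, and a double bond joins it to C10. On C10 you find a pentafluorophenyl ring and the methyl carbon C4, and H4 is one of the three hydrogens of that methyl group.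

And on the right? You have a neutral molecule with no formal charges, and its open chain holds three double bonds, one at the nitrogen, one at C7 and one at C10. How do you get there from the drawing? Start at C4, which is a methylene end on the right, with two hydrogens. C4-C10 rises to a double bond. C10-C6 drops to a single bond. C6-C7 rises to a double bond. The triple bond at N2 is a double bond on the right, and C5 now bears the former H4 beside its methyl group.

The geometries, the harmonic frequencies and the energies all come from one level, B3LYP-D3(BJ)/def2-SVP in the gas phase; the class is one in which one molecule becomes another; the two reaction energies told here are taken between the reactant and the product, each at its lowest located minimum, as the product side's energy less the reactant side's; each species counts as an ideal gas at 1 atm, 298.15 K; what is called the entropy term is minus the temperature times the change of entropy: plus where entropy is lost, minus where it is gained. This step has an electronic reaction energy of -21.2 kcal/mol; in free energy it stands at -20.4 kcal/mol: a correction of +0.8 kcal/mol. The entropy term alone comes to +0.5 kcal/mol: as many molecules leave as entered, and what changes is mostly vibration; the rest of the correction, +0.3 kcal/mol, is zero-point energy and thermal enthalpy. Leaving the class aside and counting all 17,607 computed steps in which one molecule becomes another, none larger than 26 non-hydrogen atoms, the median correction is +0.1 kcal/mol, four in five from -1.6 kcal/mol to +3.1 kcal/mol; so the rule by the count of molecules reads, for a step of no known class: its electronic reaction energy unchanged, with 3.0 kcal/mol as the margin. Taken by itself, this class has 166 counted steps with a median correction of +2.2 kcal/mol, and +1.3 kcal/mol to +3.2 kcal/mol holds four in five; the step told here stands under that range. The class's own rule puts the reaction energy in free energy of a further step of the class at its electronic reaction energy plus 2.2 kcal/mol, margin 1.0 kcal/mol (how far that range reaches from its median: at least four in five of the counted steps stay within that margin); it is the correction's spread that the margin measures: how accurate the reaction energy is at this level is another matter. On this step the rule by the count of molecules adds nothing: -21.2 kcal/mol against -20.4 kcal/mol computed, 0.8 kcal/mol apart, inside the count's margin of 3.0 kcal/mol. The class's rule, worked likewise: -21.2 kcal/mol plus 2.2 kcal/mol gives -19.0 kcal/mol, and that lies 1.4 kcal/mol from the computed -20.4 kcal/mol, outside the class's margin of 1.0 kcal/mol; of the two the rule by the count of molecules lands nearer.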